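The forecaster thought first of the amide on the alkene, and it judged that group only a moderate acceptor. It reasoned that the nitrogen lone pair gives density into the carbonyl, while it thought the quinoline ring on that nitrogen draws some of this density away.

The step in question is this one: `c1c(C(F)(F)F)c(/[CH:8]=[CH:5]/C(=O)Nc2cc3c(cc(C)nc3cc2)N)ccc1.[CH:4]1C[CH:3]=[CH:6][CH:2]=1>>c1(c([C@H:8]2[C@H:5](C(=O)Nc3ccc4nc(cc(c4c3)N)C)[C@H:3]3C[C@@H:4]2[CH:2]=[CH:6]3)cccc1)C(F)(F)F`. This is a Diels-Alder reaction. C8 carries the aryl ring with the trifluoromethyl group, and C5 is bonded to the amide carbonyl. C8-C4 and C5-C3 are the two new bonds. C5-C8 falls to a single bond, as do C4-C2 and C6-C3, and C2-C6 becomes double.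

The forecaster was given the structures, the bonds that change, the method and the questions, but no number. For the barrier, the forecaster reasoned that the alkene of the substrate carries a substituent at each end. It expected the alkene to give up its conjugation with the aryl ring and the carbonyl at the transition state. The forecaster judged that the trifluoromethyl group twists the aryl ring, and it judged that the same group helps slightly by making that ring more electron-poor. The cyclopentadiene should pay no cost in shape because it is locked in the reactive form. The forecaster expected a barrier above that of a simple acrylic acceptor because of the extra substituent on the alkene.

For the two new bonds, the forecaster reasoned that the carbonyl polarises the alkene and makes C8 the more electrophilic end. It expected that polarisation to favour earlier bond formation at C8-C4. It thought that the group at C8 and the ability of the aryl ring to stabilise developing character there would oppose this. The forecaster concluded that C8-C4 would be the shorter bond at the saddle point and C5-C3 the longer one.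

The origin of the energies and coordinates is a neural network potential, OrbMol v2. The potential aims to copy ωB97M-V/def2-TZVPD. A small network trained on similar steps at the potential's target DFT level corrected both geometries and energies. Throughout, the zero is the isolated molecules, with gas-phase electronic energy. The step as a whole carries an energy change of -26.2 kcal/mol between the separate, relaxed molecules of the two sides. To get there, the two partners must face a 13.1 kcal/mol barrier. The blind guess of 18.0 kcal/mol for the barrier was 4.9 kcal/mol too high. A single starting conformer lies behind the barrier.

Next, the bonds themselves. Bond orders (Wiberg) and charges are from GFN2-xTB. The alkene of the substrate shows C5-C8 with a bond order of 1.42 at the saddle. The diene carbons show C4-C2 with a bond order of 1.44, C6-C3 with a bond order of 1.46 and C2-C6 with a bond order of 1.41. The new bonds stand at C8-C4 with a bond order of 0.34 and C5-C3 with a bond order of 0.31.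

The product gives the yardstick for the new bonds, with C8-C4 measuring 1.57 Å at the end of the path and a C5-C3 distance of 1.57 Å at the end of the path. On the aryl side, the saddle point has a C8-C4 length of 2.15 Å at the saddle. The guess of 2.20 Å for C8-C4 was 0.05 Å too long. On the amide side, the computed structure shows C5-C3 of length 2.24 Å in the transition structure. The forecast of 2.30 Å for C5-C3 turned out 0.06 Å too long. The carbonyl group on the alkene lies under the diene (endo), and the other approach is not told here.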